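Which bonds change in `C[C@H:4](C=O)[CH2:9][N+:6](C)(C)[O-:2]>>C[C:4](C=O)=[CH2:9].C[N:6](C)[OH:2]`, and what barrier does the calculation give for that change?

H4-O2 has to be made, and H4-C4 and C9-N6 have to be broken. The step drawn here, read from left to right, is a Cope elimination. The reactant `C[C@H:4](C=O)[CH2:9][N+:6](C)(C)[O-:2]` is an amine oxide with two formal charges in one molecule: N6 is positive and bears two methyl groups, C9 and O2, while O2 is negative. C9 is a methylene carbon joined to N6 and C4. C4 is a stereocentre and bears H4, a methyl group and an aldehyde group. Two molecules come out of the step. In `[CH2:9]=[C:4](C)C=O`, C4-C9 rises to a double bond, and C4 is no longer a stereocentre. In `C[N:6](C)[OH:2]`, neutral N6 bears the two methyl groups and O2, and O2 bears the former H4.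

Barriers from the reactant at its lowest located minimum, in electronic energy, in the gas phase, on geometries optimised at B3LYP-D3(BJ)/def2-SVP. Between B3LYP/def2-SVP and B3LYP-D3(BJ)/def2-SVP this step's barrier moves by +1.1 kcal/mol: from 7.6 kcal/mol to 8.7 kcal/mol. Of its class 58 steps are computed alike: for them that move has a median of +0.6 kcal/mol, and eight of ten lie between -0.2 kcal/mol and +1.3 kcal/mol: this step lies inside that span. The class's median move, +0.6 kcal/mol, is smaller than the allowance, so it is the allowance that counts; what carries over to a next step computed alike is the barrier at B3LYP/def2-SVP plus the class's median, with an allowance of 0.8 kcal/mol, as an estimate of the barrier at B3LYP-D3(BJ)/def2-SVP: of the steps counted, eight of ten or more bear that out. This step's own two misses: 1.1 kcal/mol with nothing added, 0.5 kcal/mol with the median added (8.2 kcal/mol against 8.7 kcal/mol); the second is within the allowance. The 58 steps counted include this step.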